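I start with the bonds. The step is `C[C:8](=O)[CH:3](N)/[C:5](C)=[CH:7]\O>>C[C:8](=O)[CH:7](O)/[C:5](C)=[CH:3]/N`. C7-C8 has to form and C8-C3 has to break. I read the left side now. C8 is the carbonyl carbon of the acetyl group, and it sits on C3, which also carries the amino group. C3 is joined to C5, which bears a methyl group. C5 is double-bonded to C7, which carries the hydroxy group. On the right side the acetyl group stands on C7, and the amino and hydroxy groups have stayed on their own carbons. So the acetyl group has changed ends along the chain of C3, C5 and C7. The double bond has to change place too. C7-C5 drops to a single bond. C5-C3 rises to a double bond.

I commit to that picture and turn to the saddle point. There the reacting atoms form a ring of four atoms: C3, C5, C7 and C8. The saddle point and the minima on both sides were optimised at B3LYP-D3(BJ)/def2-SVP in gas phase. Every other level here is a single point on those structures.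

My questions are plain. How high is this barrier? How far does the number differ from level to level?

I fix the convention now: what follows is electronic energy at B3LYP-D3(BJ)/def2-SVP in the gas phase wherever nothing else is named, with each barrier counted from the minimum at the reactant end of the path. I take the shifts ahead of the barriers, and I begin with the dispersion term in the geometry's own level. At B3LYP-D3(BJ)/def2-SVP, in electronic energy, the D3(BJ) dispersion term moves the barrier, counted from the minimum at the reactant end of the path, by 0.7 kcal/mol, which counts as about the same. Next I change the level as a whole. In electronic energy in the gas phase, the change from B3LYP-D3(BJ)/def2-SVP to M06-2X/def2-TZVP//B3LYP-D3(BJ)/def2-SVP raises the barrier, counted from the minimum at the reactant end of the path, by 1.9 kcal/mol.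

Now the barriers themselves, in that same order. Keeping the structures of the saddle point and of the minima on both sides as B3LYP-D3(BJ)/def2-SVP gave them, the barrier in electronic energy above the minimum at the reactant end of the path in the gas phase is 58.2 kcal/mol at B3LYP-D3(BJ)/def2-SVP, 58.9 kcal/mol at B3LYP/def2-SVP and 60.1 kcal/mol at M06-2X/def2-TZVP.

One question remains: what separates the two ends of the path? I take the geometry's own level again and get a reaction energy in electronic energy between the minima at the two ends of the path at B3LYP-D3(BJ)/def2-SVP in the gas phase that comes to -3.1 kcal/mol. Next in line stands a reaction energy in electronic energy between the minima at the two ends of the path at B3LYP/def2-SVP//B3LYP-D3(BJ)/def2-SVP in the gas phase that comes to -4.0 kcal/mol. I close with a reaction energy in electronic energy between the minima at the two ends of the path at M06-2X/def2-TZVP//B3LYP-D3(BJ)/def2-SVP in the gas phase that comes to -3.1 kcal/mol.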